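`C[S@@:9](=O)[O:5][CH2:8][C:3](c1ccccc1)=[CH2:6]`

Start with the groups, and keep your eye on the drawing. A phenyl ring sits on C3, the central carbon of the allyl unit. C8 is the methylene end tied to O5, C6 is the methylene end of the alkene, and S9 carries a methyl group and a second oxygen besides O5. Here is the step: `C[S@@:9](=O)[O:5][CH2:8][C:3](c1ccccc1)=[CH2:6]>>C[S@:9](=O)([CH2:6][C:3](c1ccccc1)=[CH2:8])=[O:5]`.

The step drawn here, read from left to right, is a [2,3] rearrangement of an allyl sulfinate to an allyl sulfone.

What has to change? C6-S9 forms and C8-O5 breaks. C3-C8 rises to a double bond, C6-C3 drops to a single bond, and O5-S9 rises to a double bond.

What should you expect from these structures alone? The forecaster reasoned that the allyl fragment would take on partial positive character. It argued that the phenyl ring on C3 would stabilise that charge and lower the barrier, but the premise is probably mistaken, since an allyl cation's charge sits on its end carbons and cannot spread into a ring on the central carbon. The forecaster thought that the diffuse orbitals of sulfur would let C6-S9 form while the two atoms were still far apart. It pictured a loose, somewhat ion-pair-like transition state, with C8-O5 stretched well beyond its equilibrium length. The forecaster concluded that the cleavage of C8-O5 would be further along than the formation of C6-S9.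

Now go to the saddle point, where the reacting atoms form a ring of five atoms. How long are the two bonds there? The optimised structure has lengths of 2.54 Å for C6-S9 and 2.06 Å for C8-O5 at the transition state. For comparison, the reactant has C8-O5 measuring 1.43 Å at the reactant end of the path, and the product has C6-S9 measuring 1.83 Å at the product end of the path. As for the new bond to sulfur, the blind forecast of 2.50 Å for C6-S9 at the transition state is 0.04 Å shorter than the calculated value and counts as a hit. The forecast of 2.05 Å for C8-O5 is 0.01 Å shorter than the calculated value and counts as a hit.

How far has each bond come? Bond orders are Wiberg bond orders in the IAO basis and charges are IAO charges, at B3LYP-D3(BJ)/def2-SVP. C6-S9 has made 29% of its change in bond order at the transition state, and C8-O5 has made 62% of its change in bond order. Along the path C6-S9 lags behind C8-O5. On the sequence of the two bonds, the blind forecast that C8-O5 would be further along than C6-S9 at the transition state holds: at the transition state, C8-O5 is further along than C6-S9.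

What about the rest of the allyl unit at this point? There you find a bond order of 1.38 for C3-C8 at the transition state beside a bond order of 1.47 for C6-C3.

Where does the saddle point lie between the two ends? The two forming and breaking bonds have made 45% of their change in bond order on average, and the saddle point is central. Along the path the bonds change in one stage. The motion across the saddle point comes with a single imaginary frequency of 336i cm-1, and C8-O5 makes up 83% of the stretching of the two forming and breaking bonds in the imaginary mode.

How high is the climb? Energies are given in free energy (harmonic, 1 M) at ωB97M-V/def2-TZVP//B3LYP-D3(BJ)/def2-SVP in the gas phase, unless something else is named, and a barrier is counted from the reactant at its lowest located minimum. The calculation gives a barrier of 35.9 kcal/mol in free energy (harmonic, 1 M) above the reactant at its lowest located minimum at ωB97M-V/def2-TZVP//B3LYP-D3(BJ)/def2-SVP in the gas phase. The blind forecast of 27.0 kcal/mol for the barrier in free energy (harmonic, 1 M) above the reactant at its lowest located minimum at ωB97M-V/def2-TZVP//B3LYP-D3(BJ)/def2-SVP in the gas phase lies 8.9 kcal/mol under the calculated value.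

And where does the step end? You arrive at a -10.2 kcal/mol reaction energy in free energy (harmonic, 1 M) between the separate, relaxed molecules of the two sides at ωB97M-V/def2-TZVP//B3LYP-D3(BJ)/def2-SVP in the gas phase.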